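Student: What changes in this step, and how high is its barrier?

Tutor: As drawn, `C/[N:8]=[CH:3]/[CH:7]=[C:2](C)[CH3:6]>>C[NH:8]/[CH:3]=[CH:7]\[C:2](C)=[CH2:6]`, N8 bears a methyl group and C2 bears two methyl groups; C6 is one of those two and holds H6. C3 and C7, the atoms between N8 and C2, each bear one hydrogen. As drawn, from left to right, this step is a [1,5] sigmatropic shift of hydrogen from a methyl group, cis to the imine carbon and facing the lone pair of nitrogen, to the nitrogen of a 1-azadiene, giving a dienamine. The H6-C6 bond breaks and the H6-N8 bond forms. Along the chain between those two ends, C3-N8 drops to a single bond, C2-C7 drops to a single bond, C7-C3 rises to a double bond, and C6-C2 rises to a double bond. In the product, N8 bears the former H6 and C6 is a methylene end on C2.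

Gas phase, electronic energies, barriers from the reactant at its lowest located minimum; the geometries come from B3LYP-D3(BJ)/def2-SVP. The barrier of this step: 28.5 kcal/mol at M06-2X/def2-TZVP; 29.2 kcal/mol at ωB97M-V/def2-TZVP; the move, +0.7 kcal/mol. Computed alike, 193 steps of its class show a median move of +0.5 kcal/mol; eight of ten are found in the span from +0.2 kcal/mol to +0.8 kcal/mol: this step lies inside that span. Add the class's median to a barrier at M06-2X/def2-TZVP: in eight of ten or more of these steps the sum lay within 0.3 kcal/mol of the barrier at ωB97M-V/def2-TZVP; on a next step of the class allow for as much. If nothing is added, this step's barrier at M06-2X/def2-TZVP is 0.7 kcal/mol off the one at ωB97M-V/def2-TZVP; with the median added the sum reads 29.0 kcal/mol and misses by 0.2 kcal/mol: within the allowance. The 193 steps counted include this step.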